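Notes to self: one group changes and nothing else. The dipole `COC/[CH:8]=[N+:1]1\CCC(=O)[N-:6]1` has methoxymethyl on C8, and the dipole `C/[CH:8]=[N+:1]1\CCC(=O)[N-:6]1` has methyl on C8. Both dipoles carry the same ring with its carbonyl group, and both meet the partner imine `C=NC`.

For the methoxymethyl member the whole step is drawn as `COC/[CH:8]=[N+:1]1\CCC(=O)[N-:6]1.C[N:4]=[CH2:9]>>COC[C@H:8]1[N:1]2CCC(=O)[N:6]2[CH2:9][N:4]1C`. Reading it off: N1 is the middle atom of the dipole, with the formal plus charge. C8 and N6 are the two ends, and N6 has the formal minus charge. C8-N4 forms, N6-C9 forms, C8-N1 drops to a single bond and N4-C9 drops to a single bond. The new ring holds C8, N1, N6, C9 and N4.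

Where does the change sit? Directly on a reacting atom: C8 gains a bond to N4. The methylene carbon of the group is attached to C8, and the methoxy oxygen is one atom removed from there.

Open questions for this pair: how high is the barrier in each member? Does the swap show up at both new bonds, or at C8 alone? Where does each step end?

Here the level is ωB97M-V/def2-TZVP//B3LYP-D3(BJ)/def2-SVP in the gas phase, energies are told in electronic energy and a barrier is measured from the separated molecules, save where something else is named. For the barrier, going from the methyl member to the methoxymethyl member raises the barrier in electronic energy above the separated molecules at ωB97M-V/def2-TZVP//B3LYP-D3(BJ)/def2-SVP in the gas phase by 1.8 kcal/mol, from 4.8 kcal/mol to 6.6 kcal/mol.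

Now the two transition states, one member beside the other. By bond order is meant the Wiberg bond order in the IAO basis, by charge the IAO charge, at B3LYP-D3(BJ)/def2-SVP. The transition state is early in both members.

The group stands on C8. The bond to ask about now is C8-N4, then N6-C9 at the other end of the dipole. How far has each come, and what charge has gathered on the atoms around them? The two members are about the same in the share of its change in bond order that C8-N4 has made, the share of its change in bond order that N6-C9 has made, the charge on N6, the charge on N4 and the charge on C9, all at the transition state.

That leaves C8 itself, the carbon that carries the group. The charge on C8 at the transition state of the methyl member, 0.07 e, is more positive than that at the transition state of the methoxymethyl member, 0.03 e.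

And where does each step end, once the ring is closed? The reaction energy in electronic energy between the separate, relaxed molecules of the two sides at ωB97M-V/def2-TZVP//B3LYP-D3(BJ)/def2-SVP in the gas phase for the methyl member, -35.7 kcal/mol, is higher than that for the methoxymethyl member, -37.0 kcal/mol.

At the level that produced the geometries, the barrier in electronic energy above the separated molecules at B3LYP-D3(BJ)/def2-SVP in the gas phase for the methyl member, 1.5 kcal/mol, is lower than that for the methoxymethyl member, 3.5 kcal/mol.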